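Which bonds are made and which are broken in `C[C:7](C)([C:6](O)=[O:9])[CH2:2]N>>C[C:7]1(C)[O:9][C@:6]1(O)[CH2:2]N`, and what does each reacting atom bear at the end? In this step, as in every member of its class, a carbon-carbon bond forms, a carbon-oxygen bond forms, a carbon-carbon bond breaks and a carbon-oxygen double bond becomes a single bond; the members are steps that start from one molecule, all from two public data sets and recomputed here. The class takes in which changing bonds share an atom and leaves out all else in a structure; in size the members go up to 10 non-hydrogen atoms. The bonds to be made are C2-C6 and C7-O9, the bond to be broken is C7-C2, and C6-O9 drops to a single bond. The reactant is an amino acid. Its carboxylic acid carbon C6 bears the hydroxyl group and the doubly bonded oxygen O9, and it is attached to C7. C7 is a quaternary carbon with two methyl groups, C6 and the methylene carbon C2, and C2 carries the amino group. At the saddle point the reacting atoms C2, C6, O9 and C7 form a ring of four atoms. New in the product is a three-membered ring of C6, C7 and O9, an epoxide. C6, a stereocentre as drawn, now bears O9, C7, the hydroxyl group and C2 with its amino group, and C7 bears O9, C6 and the two methyl groups. B3LYP-D3(BJ)/def2-SVP, gas phase, for energies, geometries and harmonic frequencies alike; in this class one molecule passes through the saddle point, and both barriers count from the minimum at the reactant end of the path. No vibration is ever at rest; what all of them keep at absolute zero is the zero-point energy, and its change enters the barrier. For this step the calculation gives 82.5 kcal/mol in electronic energy and 77.9 kcal/mol with zero-point energy: its correction is -4.6 kcal/mol. In the 118 steps counted for this class the median correction is -2.3 kcal/mol, four in five from -3.8 kcal/mol to -1.5 kcal/mol; this step's correction lies under that range. The rule to carry over: electronic barrier less 2.3 kcal/mol gives the barrier with zero-point energy, within 1.5 kcal/mol for at least four in five counted steps. Checked on this step itself: 80.2 kcal/mol from the rule, 77.9 kcal/mol from the calculation, a distance of 2.3 kcal/mol, outside the margin.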